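Look at the groups around the reacting atoms in `Clc1ccc(cc1)COc1cc([C:5](n2cncc2)=[CH2:6])ccc1.C1C[CH:1]CCC1>>C1C[CH:1]([CH2:6][C:5](c2cccc(OCc3ccc(Cl)cc3)c2)n2cncc2)CCC1`. C5 bears an aryl ring and an imidazole ring, the latter bound through nitrogen, and its double bond runs to C6, a methylene end with nothing on it but two hydrogens. C1 is the radical carbon of the cyclohexyl radical. The change drawn is an addition of a carbon radical at the unsubstituted end of a vinyl arene. What has to change? C6-C1 forms, and C6-C5 becomes single.

What would you say from the drawing alone? The forecaster reasoned that a secondary alkyl radical would be nucleophilic and that the groups on C5 would give a favourable polar match. The forecaster expected delocalisation of the new unpaired electron on C5 into both rings to make the step strongly exothermic. The forecaster concluded that the transition state should be early and that the forming bond should be long. The forecaster reasoned that the electronic barrier should be small. It reasoned that the soft motions between the partners would stiffen at the saddle point and add an entropic penalty.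

Now take the transition state. How long are the two bonds that change? You find a C6-C1 separation of 2.33 Å at the saddle point, with C6-C5 at 1.36 Å in the transition structure. The guess of 2.33 Å for C6-C1 came out right to the printed digit. Now the two sides. The computed structures give C6-C5 measuring 1.33 Å in the path's first minimum and a C6-C5 distance of 1.49 Å at the end of the path, beside a C6-C1 separation of 1.54 Å at the path's end.

How high is the barrier? On the energies: counting starts at the two partners' complex, with gas-phase free energy (1 atm, 298 K, Grimme's treatment of low modes). Coordinates and energies were taken from OrbMol v2, which is a neural network potential. This step has a 6.0 kcal/mol barrier. The blind guess of 7.0 kcal/mol for the barrier was 1.0 kcal/mol too high. And where does the step finish? You read off a reaction energy of -26.5 kcal/mol, from the first minimum to the last. The barrier starts from one conformer and arrangement of the partners, and a lower one is not ruled out. The potential was fitted to ωB97M-V with def2-TZVPD.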